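A: Start with the bonds in `COC(=O)C[C:1]([C-:7](C(F)(F)F)[N+:2](C)=[CH2:9])=[O:4]>>COC(=O)C[C:1]1=[C:7](C(F)(F)F)[N:2](C)[CH2:9][O:4]1`. C9-O4 forms, and that is the one new bond; nothing is drawn as breaking. C1-O4 drops to a single bond, N2-C9 drops to a single bond, and C7-C1 rises to a double bond. The two formal charges of the left side are gone on the right. The step drawn here, read from left to right, is a ring closure of an acyl azomethine ylide to a 4-oxazoline.

B: What sits on the reacting atoms?

A: C7 carries the trifluoromethyl group and the formal minus charge. N2 carries a methyl group and the formal plus charge. C9 is a methylene end, and C1 carries the methylene that leads to the ester group. The product holds a five-membered ring.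

B: That leaves questions. How far has O4 reached toward C9 at the saddle point? How far have the neighbouring bonds moved? What happens to the charges on the two ends of the new bond?

A: By bond order is meant the Wiberg bond order in the IAO basis, by charge the IAO charge, at B3LYP-D3(BJ)/def2-SVP. The optimised saddle point has C9-O4 measuring 2.03 Å at the transition state, and the finished ring has C9-O4 measuring 1.45 Å at the product end of the path. The new bond shows a C9-O4 bond order of 0.37 at the transition state. C9-O4 stands at 33% of its change in bond order.

B: Where does that place the saddle point on the path?

A: This is an early transition state, and the path has a single stage.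

B: And the bonds drawn as changing order?

A: The calculation has a C7-C1 bond order of 1.40 at the transition state, an N2-C9 bond order of 1.45 and a C1-O4 bond order of 1.45.

B: Now the two ends of the new bond. What do they carry?

A: The methylene end shows a charge of -0.13 e on C9 at the reactant end of the path and then a charge of -0.03 e on C9 at the transition state. The oxygen end shows a charge of -0.48 e on O4 at the reactant end of the path and then a charge of -0.44 e on O4 at the transition state.

B: How high is the barrier?

A: Unless the sentence names something else, read every energy as electronic energy with zero-point energy at ωB97M-V/def2-TZVP on geometries from B3LYP-D3(BJ)/def2-SVP in the gas phase and every barrier as measured from the reactant at its lowest located minimum. With the saddle point and the minima on both sides kept as optimised at B3LYP-D3(BJ)/def2-SVP, the barrier in electronic energy with zero-point energy above the reactant at its lowest located minimum in the gas phase comes to 3.2 kcal/mol at B3LYP-D3(BJ)/def2-SVP, 4.0 kcal/mol at M06-2X/def2-TZVP, 1.5 kcal/mol at PBE0-D3(BJ)/def2-TZVP, 2.2 kcal/mol at ωB97X-D/def2-TZVP and 1.7 kcal/mol at ωB97M-V/def2-TZVP.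

B: And with a continuum around the molecule?

A: The barrier, counted from the reactant at its lowest located minimum, rises by 1.1 kcal/mol on the way from the gas phase into the SMD (solvation model based on density) continuum model of acetonitrile, at B3LYP-D3(BJ)/def2-SVP, in electronic energy.

B: Where does the step end?

A: The step ends with a -13.5 kcal/mol reaction energy in electronic energy with zero-point energy between the reactant and the product, each at its lowest located minimum at ωB97M-V/def2-TZVP//B3LYP-D3(BJ)/def2-SVP in the gas phase.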